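At the transition state of `C[Se@:6](=[O:8])[CH2:5][CH2:3]c1ccccc1F>>C[Se:6][OH:8].Fc1ccccc1[CH:3]=[CH2:5]` the reacting atoms form a ring of five: C3, C5, Se6, O8 and H3. The step drawn here, read from left to right, is a selenoxide syn elimination. The left side is one molecule. Se6 carries a methyl group and is drawn as a stereocentre. A two-carbon chain is attached to it through C5. C3, the far carbon of that chain, is the benzylic one: it bears a benzene ring with a fluorine ortho to the point of attachment. The right side is two molecules. One is methaneselenenic acid, which contains Se6, O8 and H3. The other is ortho-fluorostyrene, whose vinyl group is made up of C3 and C5, with C5 as the methylene end and C3 on the ring. On the product side, H3-O8 is the new bond, and it makes a hydroxyl group on selenium. H3-C3 is gone. C5-Se6 is gone as well, and with it the only link between the selenium and the chain. C3-C5 rises to a double bond. Se6-O8 drops to a single bond. The selenium of the acid has two neighbours and is no stereocentre. Energies, geometries and harmonic frequencies alike come from B3LYP-D3(BJ)/def2-SVP, gas phase; the class is one in which one molecule becomes two; each reaction energy is the difference between the separate, relaxed molecules of the two sides: what the product side has, less what the reactant side has; each species counts as an ideal gas at 1 atm, 298.15 K. For this step the calculation gives a reaction energy of 2.6 kcal/mol in electronic energy and of -12.5 kcal/mol in free energy: its correction is -15.1 kcal/mol. One molecule ends as two, so vibration has turned into free motion: the entropy term alone comes to -13.4 kcal/mol; zero-point energy and thermal enthalpy make up the other -1.7 kcal/mol of the correction. Over all 8,144 computed steps in which one molecule becomes two, whatever their class, none larger than 24 non-hydrogen atoms, the corrections centre on a median of -15.1 kcal/mol, with four in five between -17.1 kcal/mol and -13.3 kcal/mol; for a similar step of a class not counted here: take 15.1 kcal/mol off its electronic reaction energy; margin 2.0 kcal/mol. The margin is too narrow for some kinds of splitting, though, which take off about 18 kcal/mol. In this one class 106 steps are counted: median correction -15.1 kcal/mol, four fifths of them between -16.4 kcal/mol and -14.1 kcal/mol; the step told here stands inside that range. To estimate the reaction energy in free energy of a further step of this class, take 15.1 kcal/mol off its electronic reaction energy and allow 1.3 kcal/mol (how far that range reaches from its median); such a margin covers the correction alone and says nothing of how accurate either reaction energy is. On this step the rule by the count of molecules gives -12.5 kcal/mol, which is the computed value to the tenth. With the class's median, 2.6 kcal/mol less 15.1 kcal/mol, the estimate for this step, -12.5 kcal/mol, meets the computed value to the tenth; of the two rules neither lands nearer.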